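`C[Si](C)(C)O[CH2:7][C:9][N:6](C)C`

Start at the pair of carbons in the middle of the molecule. C9 carries a dimethylamino group through N6, and N6 holds two methyl groups. Besides N6, the one other atom bonded to C9 as drawn is C7, and C9 has no hydrogen of its own. C7 carries two hydrogens, one of them named H7, and an oxygen. That oxygen links C7 to a silicon atom with three methyl groups, a trimethylsilyloxy group. So the two reacting carbons stand next to each other, each with one heteroatom on it: nitrogen on C9, oxygen on C7.

The reaction as drawn is `C[Si](C)(C)O[CH2:7][C:9][N:6](C)C>>C[Si](C)(C)O/[CH:7]=[CH:9]/[N:6](C)C`. As drawn, from left to right, this step is a 1,2-shift of hydrogen in a singlet carbene.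

On the right of the arrow, C7 and C9 each carry one hydrogen, and the former H7 sits on C9. H7-C7 breaks, H7-C9 forms, and C7-C9 rises to a double bond. C9 goes from two drawn neighbours to three: C7, N6 and H7. C7 goes from four neighbours to three: the oxygen, C9 and its remaining hydrogen. The dimethylamino group stays on C9 and the trimethylsilyloxy group stays on C7. Left and right hold the same atoms, so nothing enters or leaves.

Energies and bond orders now enter. Throughout, energies are given in electronic energy at B3LYP-D3(BJ)/def2-SVP in the gas phase, unless something else is named, and a barrier is counted from the minimum at the reactant end of the path. As for the bonds, the bond orders are of Wiberg's kind, in the IAO basis and the charges are IAO charges.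

Take H7 and its two carbons, C7 and C9: how do they stand on the climb? At 25% of the stretch of the path in which the bonds change the electronic energy at B3LYP-D3(BJ)/def2-SVP in the gas phase is 16.0 kcal/mol above the minimum at the reactant end of the path, with H7-C9 at 1.57 Å (bond order 0.16), H7-C7 at 1.18 Å (0.73).

The next thing open is the saddle point. Where does the transition state lie? The transition state comes at 55% of the stretch of the path in which the bonds change. Judged by how far the bond changes have come at the transition state, 53% on average (under 40% early, over 60% late), the transition state is central; the per cent of the stretch says where it lies on the way, which is another measure. The path has a single stage.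

How high does the saddle point stand? The calculation finds a barrier in electronic energy above the minimum at the reactant end of the path at B3LYP-D3(BJ)/def2-SVP in the gas phase that comes to 26.0 kcal/mol. Beside it stands a barrier in electronic energy above the minimum at the reactant end of the path at ωB97M-V/def2-TZVP//B3LYP-D3(BJ)/def2-SVP in the gas phase that comes to 28.5 kcal/mol.

Past the saddle point, the atoms to watch are again H7, C7 and C9. How do they stand on the way down? At 73% of the stretch of the path in which the bonds change the electronic energy at B3LYP-D3(BJ)/def2-SVP in the gas phase is 20.2 kcal/mol above the minimum at the reactant end of the path, with H7-C9 at 1.20 Å (bond order 0.72), H7-C7 at 1.57 Å (0.19). At 73% of that stretch the path is not yet at its end: the energy there lies 52.5 kcal/mol above the minimum at the product end of the path. The step has a -32.3 kcal/mol reaction energy in electronic energy between the minima at the two ends of the path at B3LYP-D3(BJ)/def2-SVP in the gas phase.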